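`C1CC1[C:7]([CH:5]=[CH2:9])=[CH2:6].O=C[C:4](Cl)=[CH2:3]`

The ring of atoms in which the bonds change has six members, C9, C5, C7, C6, C4 and C3: four come from the diene `C=CC(=C)C1CC1` and two from the alkene `C=C(Cl)C=O`. With labels on the reacting atoms, the reaction reads `C1CC1[C:7]([CH:5]=[CH2:9])=[CH2:6].O=C[C:4](Cl)=[CH2:3]>>O=C[C@:4]1(Cl)[CH2:6][C:7](C2CC2)=[CH:5][CH2:9][CH2:3]1`.

The diene, `C1CC1[C:7]([CH:5]=[CH2:9])=[CH2:6]`, is an open chain of four carbons, in the order C6, C7, C5, C9, with a double bond at each end. C6 and C9 are its methylene ends, and C5 carries one hydrogen. C7 carries a cyclopropyl group, attached through one carbon of that three-membered ring. The alkene, `O=C[C:4](Cl)=[CH2:3]`, has a methylene end, C3, and its other carbon, C4, bears a chlorine atom and an aldehyde group.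

Two bonds form in the same step. C9-C3 closes between the methylene ends of the two molecules, and C6-C4 joins the other methylene end of the diene to the carbon that bears chlorine. C9-C5 drops to a single bond. C7-C6 drops to a single bond. C3-C4 drops to a single bond. C5-C7 rises to a double bond. The transition state of this step is exo, with the aldehyde's carbonyl group s-cis to the reacting C3-C4 double bond.

The product, `O=C[C@:4]1(Cl)[CH2:6][C:7](C2CC2)=[CH:5][CH2:9][CH2:3]1`, is a six-membered carbon ring with one double bond. Chlorine and the aldehyde group both stay on C4, now a ring carbon drawn with a defined configuration and bonded to C6 and C3. The cyclopropyl group stays on C7, one end of the ring's double bond, and C5, with its hydrogen, is the other end. C6 is the ring atom between C4 and C7, and C9 and C3 are neighbouring methylene groups that link C5 to C4.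

This reaction's class has a card, which rests on 39 reactions of our own computing; each is, as drawn, a Diels-Alder reaction, and has a path that joins its two ends; all of them are computed here along the path that puts the dienophile's carbonyl, cyano or nitro group exo (away from the diene's inner carbons) and places the carbon that bears it 1,3 to the diene's substituted carbon on the new ring, and pair a 2-substituted open-chain diene with a 1,1-disubstituted alkene. At ωB97M-V/def2-TZVP//B3LYP-D3(BJ)/def2-SVP in the gas phase, all energies are electronic; a barrier counts from the separated molecules. The card's barriers have a median of 17.6 kcal/mol; eight of ten lie between 15.8 kcal/mol and 18.5 kcal/mol. Tried on its own members, each left out in turn, the median of the others misses the calculated barrier by 1.0 kcal/mol on the mean; 90% of these estimates lie within two kcal/mol. Left out in its turn, this reaction is given 17.6 kcal/mol. The calculation gives a barrier of 15.8 kcal/mol. Among the card's barriers this one lies at the lower edge of the span that holds eight of ten. The estimate is 1.8 kcal/mol too high; this miss is larger than the card's mean error, 1.0 kcal/mol. At the saddle point, C9-C3: between 1.99 Å and 2.11 Å in eight of ten of the card's reactions, 2.05 Å by the card's estimate, 2.04 Å in the calculation; C6-C4: between 2.45 Å and 2.64 Å in eight of ten of the card's reactions, 2.53 Å by the card's estimate, 2.62 Å in the calculation. As judged by how far its bonds have changed, the saddle point is early.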